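I start with what is drawn. The reactant is `O=CC(O)CC(=O)O`, with labels `O=[CH:3][CH:1](C[C:9](O)=[O:8])[OH:5]`. C1 is a carbinol carbon. It carries the hydroxyl group O5-H5, the formyl carbon C3 and a methylene group. That methylene links C1 to C9, the carbon of a carboxylic acid. O8 is the carbonyl oxygen of that acid.

Now the product, `O=[CH:3][C:9](O)(C[CH:1]=[O:5])[OH:8]`. The formyl carbon C3 sits on C9. C9 carries two hydroxyl groups, and one of them is O8-H5. C1 is now an aldehyde carbon.

I list the changes. C3-C1 breaks. C9-C3 forms. O5-H5 breaks. O8-H5 forms. C1-O5 rises to a double bond. C9-O8 drops to a single bond. The reacting atoms C3, C9, O8, H5, O5 and C1 form a ring of six atoms at the transition state.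

What would one expect from the structures alone? The forecaster reasoned that stretching the bond from C1 to the formyl carbon should give O5 carbonyl character and loosen its hold on H5. It reasoned that O8 should become ready to take H5 as C9 turns toward a diol carbon. The forecaster thought that this coupling would keep all the changes in a single event, with one smooth climb and descent. It reasoned that cutting a carbon-carbon bond to a neutral formyl fragment should be costly, since no base and no charge would help. The forecaster judged the diol product the less stable side, so the saddle point should lie toward the product. It expected the old bond of H5 to stretch before the new one shortens, since O8 would not yet be ready to accept.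

Now I walk the path. I need conventions before anything else. For the energies, the level is B3LYP-D3(BJ)/def2-SVP in the gas phase and the energies are given in electronic energy, unless something else is named; a barrier is counted from the minimum at the reactant end of the path. For the bonds, the bond orders are of Wiberg's kind, in the IAO basis.

I begin near the reactant end. I look at where H5 stands between its two oxygens, and at the two distances from C3. The calculation finds that at 2% of the stretch of the path in which the bonds change the electronic energy at B3LYP-D3(BJ)/def2-SVP in the gas phase is 18.0 kcal/mol above the minimum at the reactant end of the path, with C9-C3 at 2.52 Å (bond order 0.02), O8-H5 at 1.73 Å (0.09), C3-C1 at 1.67 Å (0.87), O5-H5 at 0.98 Å (0.77).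

Next question: how does the path run overall? The blind forecast that the path would run in one stage holds: the path runs in one stage.

Then the hydrogen. Which oxygen bond of H5 moves when? On the sequence, the forecast that O5-H5 would change before O8-H5 along the path does not hold: along the path O5-H5 and O8-H5 change together.

Where does the top lie among the bond changes? As for its place, the forecast that the transition state would be late holds: judged by how far the bond changes have come, the transition state is late.

How high is the top? The climb comes out as a 69.2 kcal/mol barrier in electronic energy above the minimum at the reactant end of the path at B3LYP-D3(BJ)/def2-SVP in the gas phase. A second level on the same geometry gives a 74.5 kcal/mol barrier in electronic energy above the minimum at the reactant end of the path at ωB97M-V/def2-TZVP//B3LYP-D3(BJ)/def2-SVP in the gas phase. For the height, the blind forecast of 52.0 kcal/mol for the barrier in electronic energy above the minimum at the reactant end of the path at B3LYP-D3(BJ)/def2-SVP in the gas phase came out 17.2 kcal/mol too low.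

I finish near the product end. I look at the same four contacts again: C3 to its two carbons, H5 to its two oxygens. There, at 95% of the stretch of the path in which the bonds change the electronic energy at B3LYP-D3(BJ)/def2-SVP in the gas phase is 47.6 kcal/mol above the minimum at the reactant end of the path, with C9-C3 at 1.80 Å (bond order 0.74), O8-H5 at 0.98 Å (0.77), C3-C1 at 2.40 Å (0.04), O5-H5 at 1.75 Å (0.09).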